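On seeing the two structures, the forecaster thought of a four-centre addition of a carbon-hydrogen sigma bond across a carbon-carbon double bond. The drawn reaction is `O=[CH:7]C(O)(O)O.C[CH:8]=[CH2:1]>>C[CH2:8][CH2:1][C:7](=O)C(O)(O)O`. As to the names used below, partner A is `O=[CH:7]C(O)(O)O`, which bears H7 and C7, and partner B is `[CH2:1]=[CH:8]C`, which bears C1 and C8. The drawn structures fix what must happen. The aldehyde hydrogen H7 leaves the carbonyl carbon, so that C7-H7 breaks. The same hydrogen ends on the inner alkene carbon, where C8-H7 forms. The terminal alkene carbon joins the carbonyl carbon, where C1-C7 forms. The double bond C1-C8 drops to a single bond. The four reacting atoms C1, C7, H7 and C8 close a ring of four atoms at the transition state, and the product is the ketone `CCCC(=O)C(O)(O)O`.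

The forecaster reasoned that an aldehydic sigma bond and the alkene pi bond would have to give way within this small ring while two new sigma bonds are made. It reasoned that such a four-centre addition would be geometrically awkward and electronically disfavoured, so the barrier should be very large. The trihydroxymethyl group on the carbonyl carbon was thought to draw electron density away and to make that carbon more electrophilic, which should help the terminal alkene carbon to approach. The forecaster judged that this help would soften the climb without changing the four-centre character. The forecaster argued that the disfavoured character would push the saddle point toward the product side. The new carbon-carbon contact was expected to be on its way to a bond yet still longer than in the product. The bond from the carbonyl carbon to its hydrogen was expected to be substantially stretched at that point.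

The geometry comes next. The calculation places the saddle point with C8-H7 at 1.83 Å and C1-C7 at 1.62 Å and C7-H7 at 1.18 Å at the transition state. For reference, the ends of the path show C7-H7 measuring 1.11 Å at the reactant end of the path and C1-C7 measuring 1.50 Å at the product end of the path. How far each bond has changed needs a convention: bond orders are Wiberg bond orders in the IAO basis and charges are IAO charges. On that scale the calculation gives a C1-C7 bond order of 0.78 at the transition state and a C7-H7 bond order of 0.72. For the carbon-carbon contact, C1-C7 stands at 78% of its change in bond order. For the two bonds to hydrogen, C7-H7 stands at 20% of its change in bond order, and C8-H7 stands at 16% of its change in bond order. Over all of them, on average the three forming and breaking bonds stand at 38% of their change in bond order. The calculation also finds that the path runs in one stage, and that along the path C1-C7 changes before C7-H7. The saddle point carries a single imaginary frequency of 550i cm-1, and of the stretching of the three forming and breaking bonds in the imaginary mode, C8-H7 makes up 80%.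

The energies need their convention as well: barriers are counted from the complex of the two partners; unless something else is named they are given in electronic energy, in the gas phase, at B3LYP-D3(BJ)/def2-SVP. The calculation gives a barrier of 40.3 kcal/mol in electronic energy above the complex of the two partners at B3LYP-D3(BJ)/def2-SVP in the gas phase. The cost of reshaping the two molecules can be split between them, and the electronic distortion energy of partner A at B3LYP-D3(BJ)/def2-SVP in the gas phase, 43.7 kcal/mol, is larger than that of partner B, 16.0 kcal/mol. Against that cost stands an electronic interaction energy of -24.2 kcal/mol between the two distorted partners at the transition state at B3LYP-D3(BJ)/def2-SVP in the gas phase. Across the whole step the calculation gives a reaction energy of -30.5 kcal/mol in electronic energy between the minima at the two ends of the path at B3LYP-D3(BJ)/def2-SVP in the gas phase.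

The verdicts go item by item. On the height of the climb, the blind forecast of 52.0 kcal/mol for the barrier in electronic energy above the complex of the two partners at B3LYP-D3(BJ)/def2-SVP in the gas phase came out 11.7 kcal/mol too high. On the carbon-carbon distance, the blind forecast of 2.10 Å for C1-C7 at the transition state came out 0.48 Å too long. On the bond from the carbonyl carbon to its hydrogen, the forecast of 1.45 Å for C7-H7 came out 0.27 Å too long. On the place of the saddle point along the path, the blind forecast that the transition state would be late does not hold: the saddle point is early.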